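Which groups sit on the reacting atoms? The reaction as drawn is `O=[C:7]=[CH2:3].C[C:5](F)=[C:2]=O>>C[C@@:5]1(F)[C:7](=O)[CH2:3][C:2]1=O`. One molecule, `[CH2:3]=[C:7]=O`, has a methylene end at C3 that carries two hydrogens and no further group; a double bond joins C3 to C7, and C7 carries the oxygen in a second double bond. The other molecule, `C[C:5](F)=[C:2]=O`, has the same chain of carbon, carbon and oxygen. Its end carbon C5 carries a methyl group and a fluorine, a double bond joins C5 to C2, and C2 carries the oxygen.

As drawn, from left to right, this step is a [2+2] cycloaddition of two ketenes to a cyclobutane-1,3-dione.

Which atoms meet? Each molecule brings one carbon with an oxygen on it and one carbon without. The product pairs them crosswise: the methylene end C3 binds C2, the carbon with the oxygen in the other molecule, and C5 binds C7. Two bonds form, C3-C2 and C7-C5.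

What becomes of the carbon-carbon double bonds? C3-C7 drops to a single bond, and C5-C2 drops to a single bond. The carbon-oxygen double bonds at C7 and C2 remain as drawn, and no atom leaves.

What is new in the product? `C[C:5]1(F)[C:7](=O)[CH2:3][C:2]1=O` holds a four-membered ring of carbon atoms, running C5, C7, C3, C2. The two ketone carbons C7 and C2 stand opposite each other in it. C5 now bears the methyl group, the fluorine and two ring bonds, and C3 bears two hydrogens and two ring bonds.

Barriers from the separated molecules, in electronic energy, in the gas phase, on geometries optimised at B3LYP-D3(BJ)/def2-SVP. This step's barrier is 4.4 kcal/mol at B3LYP-D3(BJ)/def2-SVP and 7.5 kcal/mol at B3LYP-D3(BJ)/def2-TZVP: it moves by +3.1 kcal/mol. Its class, 99 steps computed alike, has a median of +3.0 kcal/mol for that change, with eight of ten from +1.7 kcal/mol to +4.0 kcal/mol: this step lies inside that span. What to allow for on a next step of this class computed alike: 1.3 kcal/mol around the barrier at B3LYP-D3(BJ)/def2-SVP with the class's median added, as in eight of ten or more of these steps. On this step itself 4.4 kcal/mol with the median added gives 7.4 kcal/mol, 0.1 kcal/mol from the 7.5 kcal/mol at B3LYP-D3(BJ)/def2-TZVP: within that allowance.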